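What stays the same in both reactions is the frame around the reacting atoms, drawn for the 2-fluorophenyl member as `C[N+:5]([C-:8](c1ccccc1F)[CH:7]=[CH2:2])=[CH2:4]>>C[N:5]1[C:8](c2ccccc2F)=[CH:7][CH2:2][CH2:4]1` and for the phenyl member as `C[N+:5]([C-:8](c1ccccc1)[CH:7]=[CH2:2])=[CH2:4]>>C[N:5]1[C:8](c2ccccc2)=[CH:7][CH2:2][CH2:4]1`. N5 carries a methyl group and the methylene carbon C4, and it is also joined to C8. C8 is joined in turn to the vinyl unit C7 and C2. In both reactions C4-C2 forms, N5-C4 drops to a single bond, C7-C2 drops to a single bond, and C8-C7 rises to a double bond. The drawn product, `CN1CCC=C1c1ccccc1F`, holds a five-membered ring with one nitrogen in it.

One thing differs: the group on C8 is 2-fluorophenyl in one member and phenyl in the other. That group sits directly on a reacting atom, an end of C8-C7. The fluorine itself stands off the reacting atoms, on the ring carbon neighbouring the one bonded to C8.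

What has to be known? Does that one atom touch the barrier at all, and in which direction? If it does, has anything changed in the bond being made?

Any comparison needs a fixed reference: barriers are counted from the reactant at its lowest located minimum; unless something else is named they are given in electronic energy, in the gas phase, at ωB97M-V/def2-TZVP//B3LYP-D3(BJ)/def2-SVP. The calculation has it that going from the 2-fluorophenyl member to the phenyl member lowers the barrier in electronic energy above the reactant at its lowest located minimum at ωB97M-V/def2-TZVP//B3LYP-D3(BJ)/def2-SVP in the gas phase by 1.8 kcal/mol, from 10.6 kcal/mol to 8.8 kcal/mol.

A gap between two barriers leaves the saddle points themselves still to be examined, and examining them takes a measure: by bond order is meant the Wiberg bond order in the IAO basis, at B3LYP-D3(BJ)/def2-SVP. Where on the path do the two saddle points stand? The transition state is early in both members. The new bond is the one to test next. How long is C4-C2 at that point, and how much of its change has it made? The two members are about the same in the C4-C2 distance and the share of its change in bond order that C4-C2 has made, all at the transition state.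

Where does the step end? For the calculation, the reaction energy in electronic energy between the separate, relaxed molecules of the two sides at ωB97M-V/def2-TZVP//B3LYP-D3(BJ)/def2-SVP in the gas phase for the 2-fluorophenyl member, -44.7 kcal/mol, is higher than that for the phenyl member, -46.8 kcal/mol.

And with the energies of the geometry optimisation itself? There, in computed terms, the barrier in electronic energy above the reactant at its lowest located minimum at B3LYP-D3(BJ)/def2-SVP in the gas phase for the 2-fluorophenyl member, 12.0 kcal/mol, is higher than that for the phenyl member, 10.5 kcal/mol.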